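`[CH2:2]=[S+:6][O-:3].C/[CH:9]=[CH:8]\C=O>>C[C@H:9]1[O:3][S:6][CH2:2][C@H:8]1C=O`

`[CH2:2]=[S+:6][O-:3].CCC(=O)/[CH:8]=[CH:9]\C>>CCC(=O)[C@H:8]1[CH2:2][S:6][O:3][C@H:9]1C`

Taken from left to right as drawn, the one reaction is a 1,3-dipolar cycloaddition of a sulfine (a thiocarbonyl oxide) to an alkene and so is the other.

Both reactions share one left-hand partner, the sulfine `[CH2:2]=[S+:6][O-:3]`, in which the methylene end C2 is double-bonded to S6, S6 carries a formal positive charge and O3 a formal negative one. The other partner has, in both cases, a C8-C9 double bond with a methyl group on C9: it is `C/[CH:9]=[CH:8]\C=O` in the formyl member and `C/[CH:9]=[CH:8]\C(=O)CC` in the propanoyl member. Each right-hand side holds one molecule, `C[C@H:9]1[O:3][S:6][CH2:2][C@H:8]1C=O` for the formyl member and `CCC(=O)[C@H:8]1[CH2:2][S:6][O:3][C@H:9]1C` for the propanoyl member. In both members, C2-C8 and O3-C9 are new bonds, absent on the left-hand side, and they close a ring of five atoms: C2, S6, O3, C9 and C8. No bond is gone outright: C2-S6 drops to a single bond, C8-C9 drops to a single bond, and the formal charges on S6 and O3 are absent on the right-hand side. The one group that is changed stands on C8, an atom whose bonds change, and it is bonded there on both sides of each reaction: the formyl group in the formyl member, the propanoyl group in the propanoyl member. Its carbonyl carbon, bonded to C8, bears a hydrogen in the formyl group and an ethyl group in the propanoyl group.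

A reaction energy is, for both members, the difference between the separate, relaxed molecules of the two sides, left-hand side subtracted from right-hand side; the four reaction energies are electronic energies, computed for the gas phase; lower means more negative or less positive, and a lower member is named only where the two differ by more than 1.0 kcal/mol; the four numbers rest on the structures optimised at B3LYP-D3(BJ)/def2-SVP.

At M06-2X/def2-TZVP the reaction energy of the formyl member is -36.7 kcal/mol and that of the propanoyl member -38.3 kcal/mol: the propanoyl member is lower in reaction energy by 1.6 kcal/mol.

Taken at ωB97M-V/def2-TZVP, the reaction energy is -35.2 kcal/mol in the formyl member's case and -36.9 kcal/mol in the propanoyl member's; the two differ by 1.7 kcal/mol, with the propanoyl member the lower.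

The difference, the propanoyl member's reaction energy less the formyl member's, is itself a reaction energy: that of a formal exchange, the propanoyl member's reaction run forwards and the formyl member's run backwards.

Putting ωB97M-V/def2-TZVP in place of M06-2X/def2-TZVP shifts the formyl member's reaction energy by +1.5 kcal/mol and the propanoyl member's by +1.4 kcal/mol; that takes the difference from -1.6 kcal/mol to -1.7 kcal/mol: a change of 0.1 kcal/mol.

For 480 pairs from 376 reactions of the class, a reaction energy shifts by 0.6 kcal/mol in the median, a difference by 0.3 kcal/mol (sizes only); eight in ten differences change by 0.7 kcal/mol at most; a lower member can be named at M06-2X/def2-TZVP in 354 pairs: at ωB97M-V/def2-TZVP the same member is lower in 334, the other in none, and the call is too close in 20; this pair is part of that count.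

For one more pair from the class, take the difference as it stands at M06-2X/def2-TZVP and use that value at ωB97M-V/def2-TZVP: eight pairs out of ten stay within 0.7 kcal/mol; the ranking is kept in 334 of 354 ranked pairs; for a single reaction energy the median shift is 0.6 kcal/mol, two times the difference's 0.3 kcal/mol or more; whether either level is right in itself, these counts do not say.

Carried over unchanged, this pair's difference would be off by 0.1 kcal/mol, within the 0.7 kcal/mol allowed; and the propanoyl member keeps the lower reaction energy from M06-2X/def2-TZVP to ωB97M-V/def2-TZVP.

How often such an estimate holds was counted on some computed cases of the class; for further cases it may hold less often.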